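`[Rh+2:7]<-1<-2<-3<-4(<-[n:1]5c([nH]c(=O)c(c5-c5[cH:4]cccc5)C#N)[NH:6]c5ccc(Cl)cc5)([O:5]C(=[O:2])C)<-[c-]5([c]4([c]1(C)[c]3(C)[c]52C)C)C`

A: The organic partner is a pyrimidinone ring that sits on Rh7 through N1. A phenyl group stands on the ring carbon to one side of N1, and a chloroanilino group, with H6 on its nitrogen, stands on the ring carbon to the other side. The ring also carries a cyano group and a carbonyl group.

B: Here is the step: `[Rh+2:7]<-1<-2<-3<-4(<-[n:1]5c([nH]c(=O)c(c5-c5[cH:4]cccc5)C#N)[NH:6]c5ccc(Cl)cc5)([O:5]C(=[O:2])C)<-[c-]5([c]4([c]1(C)[c]3(C)[c]52C)C)C>>[Rh+2:7]<-1<-2<-3<-45(<-[O:5]=C([OH:2])C)(<-[n:1]6c(c(C#N)c([nH]c6[NH:6]c6ccc(cc6)Cl)=O)-c6[c:4]5cccc6)<-[c]5([c]4([c]1([c-]3([c]52C)C)C)C)C`.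

A: The drawing shows a metalation of an aromatic carbon by rhodium, with the proton passed to a bound carboxylate. By the drawing, Rh7-C4 and H4-O2 form, and C4-H4 breaks. C4 is a phenyl carbon, and it carries H4 at the start.

B: Both energies and geometries are those of a neural network potential, OrbMol v2. The ligands on Rh7 at the start include pentamethylcyclopentadienyl and acetate. Acetate holds the metal through O5, and O2 stands free. After the step, C4 and N1 share a five-membered ring with Rh7, and acetic acid stays on the metal through O5.

A: At the start C4 touches Rh7, though the drawing shows no bond. The whole bears a single positive charge overall, with no counterion. Opening the carboxylate chelate comes before this step and is not in the barrier.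

B: The forecaster saw the drawing, the type of step and a note on the start, and no number.

A: The forecaster took Rh7 for a cationic, electron-poor centre held by an electron-rich ring full of methyl groups, with N1 anchoring the aryl group and O2 left free as an internal base. It reasoned that the contact between C4 and Rh7 at the start had already paid the cost of bringing the fragments together, which pointed to a modest barrier. It pictured a concerted six-membered shuttle in which O2 pulled H4 away as Rh7 took on the developing carbanion character of the aryl carbon, with the positive charge making that carbon-hydrogen bond acidic. It counted two costs: the aryl ring had to twist toward the plane of the pyrimidine against the neighbouring cyano group, and the crowded ring on the metal and the anilino group beside N1 pressed on the acetate. It judged that the cyano and carbonyl groups, by weakening N1 as a donor, kept the metal electrophilic and partly offset this strain. It placed the saddle point fairly central for the proton transfer, and it took the metal-carbon contact to form early, leaving Rh7 and C4 already near their final distance.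

B: Now the calculation. OrbMol v2 was fitted to ωB97M-V/def2-TZVPD; a small network trained at this level on like steps corrected its electronic energies. The electronic energies hold no zero-point energy, and a hydrogen moves in this step. Barriers count from the starting form, as gas-phase electronic energy. The path crosses a saddle point 13.8 kcal/mol above the start. The path was traced from one initial conformer. The end minus the start is -0.2 kcal/mol, too little to call one the lower.

A: What happens to the atoms that change partners?

B: Rh7-C4 passes from 2.61 Å before the step to 2.21 Å at the saddle point and to 2.03 Å after the step. Before the step C4-H4 is 1.09 Å, at the transition state 1.36 Å. At the transition state H4-O2 is 1.30 Å, after the step 0.99 Å. The angle C4-H4-O2 measures 166° at the transition state.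

A: And what happens around them on the metal?

B: Rh7-N1 runs from 2.14 Å through 2.10 Å at the saddle point to 2.09 Å. Rh7-O5 goes from 2.08 Å through 2.12 Å at the transition state to 2.19 Å. The angle O5-Rh7-C4 measures 102° at the saddle. The contact H6···O5 passes from 1.9 Å through 2.0 Å at the saddle point to 2.3 Å.

A: How did the forecast fare?

B: On the barrier the forecaster said 12.0 kcal/mol, which is 1.8 kcal/mol too low. For Rh7-C4 in the transition state the forecast stood at 2.20 Å, 0.01 Å too short. For C4-H4 in the transition state the guess, 1.36 Å, equals what was computed.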